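`COc1cccc([C@@:5]2(C)[CH:4]=[CH:6][O:9]2)c1>>COc1cccc(/[C:5](C)=[CH:4]/[CH:6]=[O:9])c1`

`CC(C)(C)[C@:5]1(C)[CH:4]=[CH:6][O:9]1>>CC(C)(C)/[C:5](C)=[CH:4]/[CH:6]=[O:9]`

The two reactions drawn here belong to one class: read from left to right, each is a four-electron ring opening of a 2H-oxete.

Same in both: a four-membered ring of C5, C4, C6 and O9, with a double bond between C4 and C6, a single bond from C6 to O9, and a single bond from O9 back to C5. C5 is the saturated ring atom; it carries a methyl group and one other substituent. C4 and C6 each carry a hydrogen. O9-C5 breaks and the ring opens; no new bond forms between atoms that were apart. O9-C6 rises to a double bond, C4-C5 rises to a double bond, and C6-C4 drops to a single bond.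

What differs is the other substituent on C5. In the 3-methoxyphenyl member it is a benzene ring, joined to C5 through one ring carbon, with a methoxy group meta to that carbon. In the tert-butyl member it is a carbon bearing three methyl groups. Either way the changed group sits directly on C5, an atom of the bond that breaks.

Each product is an open-chain aldehyde: C6 is the carbonyl carbon, O9 its oxygen, and C6 is joined to C4, which is double-bonded to C5. C5 keeps its methyl group and the changed group.

Both members' barriers are counted from the reactant at its lowest located minimum; gaps of 1.0 kcal/mol or less are left uncalled; no structure is optimised anew for either level: the geometries are those of B3LYP-D3(BJ)/def2-SVP; the kind of energy and the medium stay the same throughout: electronic energy, in the gas phase.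

For the 3-methoxyphenyl member the barrier at M06-2X/def2-TZVP is 26.9 kcal/mol, for the tert-butyl member it is 30.2 kcal/mol: the 3-methoxyphenyl member has the lower one, by 3.3 kcal/mol.

At ωB97M-V/def2-TZVP one finds a barrier of 24.7 kcal/mol for the 3-methoxyphenyl member and of 27.5 kcal/mol for the tert-butyl member; the gap is 2.8 kcal/mol, and the lower barrier is the 3-methoxyphenyl member's.

Between M06-2X/def2-TZVP and ωB97M-V/def2-TZVP the two barriers move by -2.2 kcal/mol (the 3-methoxyphenyl member) and -2.7 kcal/mol (the tert-butyl member); the gap between the two, counted as the tert-butyl member's barrier less the 3-methoxyphenyl member's, changes from +3.3 kcal/mol to +2.8 kcal/mol, by 0.5 kcal/mol.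

Over 368 counted pairs, made of 264 reactions of this class, the same change of level moves a barrier by 2.6 kcal/mol in the median and a pair's gap by 0.2 kcal/mol, sizes without sign; eight of ten gaps move by 0.4 kcal/mol or less; the order that is called at M06-2X/def2-TZVP, in 296 pairs, stands at ωB97M-V/def2-TZVP in 288, is turned round in none and is too close to call in 8; this pair is among those counted.

For a further pair of this class, take the gap at M06-2X/def2-TZVP as the estimate of the gap at ωB97M-V/def2-TZVP, usually to within 0.4 kcal/mol; the barriers themselves move at least twice as far: 2.6 kcal/mol in the median against 0.2 kcal/mol; what is counted is how the change of level carries through a pair, not the error of either level.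

This pair's own move of the gap, 0.5 kcal/mol, lies beyond the 0.4 kcal/mol of eight in ten; the pair's order holds: the 3-methoxyphenyl member has the lower barrier at M06-2X/def2-TZVP and at ωB97M-V/def2-TZVP.

How often such an estimate holds was counted on some computed cases of the class; for further cases it may hold less often.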